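I start with the drawing: `F/[CH:4]=[CH:9]/[CH+][C:3](Cl)=[CH2:6]>>F[C@@H:4]1[CH2:6][C+:3](Cl)C=[CH:9]1`. Fluorine sits on C4. Chlorine sits on C3. C6 is a methylene end bonded to C3, and C4 is bonded to C9. The formal positive charge stands on the unlabelled carbon between C9 and C3 on the left, and on C3 on the right. C6 and C4 end up bonded, so a ring closes. The product is drawn as a five-membered ring. C6-C4 is the new bond. C6-C3 drops to a single bond. C9-C4 drops to a single bond. The bond between C9 and the unlabelled carbon rises to a double bond.

The step drawn here, read from left to right, is a 4 pi electrocyclic ring closure of a pentadienyl cation.

How high is the barrier? I have to pin down that word. Which kind of energy do I quote? From which zero do I count? How far apart do the answers lie?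

I fix the convention now. Energies are given in electronic energy at ωB97M-V/def2-TZVP//B3LYP-D3(BJ)/def2-SVP in the gas phase, unless something else is named, and a barrier is counted from the reactant at its lowest located minimum. I commit to a barrier in electronic energy above the reactant at its lowest located minimum at ωB97M-V/def2-TZVP//B3LYP-D3(BJ)/def2-SVP in the gas phase that comes to 11.2 kcal/mol.

Now I go through the kinds of energy, one term at a time. Zero-point energy goes in, and I write down a barrier in electronic energy with zero-point energy above the reactant at its lowest located minimum at ωB97M-V/def2-TZVP//B3LYP-D3(BJ)/def2-SVP in the gas phase that comes to 10.8 kcal/mol.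

The enthalpy of activation is the heat taken up at constant pressure in going from the reactant to the saddle point. I note a barrier in enthalpy above the reactant at its lowest located minimum at ωB97M-V/def2-TZVP//B3LYP-D3(BJ)/def2-SVP in the gas phase that comes to 10.1 kcal/mol. Going from electronic energy to enthalpy at B3LYP-D3(BJ)/def2-SVP in the gas phase lowers the barrier, counted from the reactant at its lowest located minimum, by 1.1 kcal/mol.

Free energy is the next stop, and here I place a barrier in free energy (harmonic, 1 atm) above the reactant at its lowest located minimum at ωB97M-V/def2-TZVP//B3LYP-D3(BJ)/def2-SVP in the gas phase that comes to 11.7 kcal/mol. With the low modes treated differently, I place a barrier in free energy (low modes after Grimme, 1 atm) above the reactant at its lowest located minimum at ωB97M-V/def2-TZVP//B3LYP-D3(BJ)/def2-SVP in the gas phase that comes to 11.7 kcal/mol. I switch the standard state as well. That leaves a barrier in free energy (harmonic, 1 M) above the reactant at its lowest located minimum at ωB97M-V/def2-TZVP//B3LYP-D3(BJ)/def2-SVP in the gas phase that comes to 11.7 kcal/mol, and then a barrier in free energy (low modes after Grimme, 1 M) above the reactant at its lowest located minimum at ωB97M-V/def2-TZVP//B3LYP-D3(BJ)/def2-SVP in the gas phase that comes to 11.7 kcal/mol.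

Now the other question: from where do I count? Up to now every barrier has started at the reactant at its lowest located minimum. The path has a minimum at its reactant end, and that is a starting point of its own. From there I take a barrier in electronic energy above the minimum at the reactant end of the path at ωB97M-V/def2-TZVP//B3LYP-D3(BJ)/def2-SVP in the gas phase that comes to 2.8 kcal/mol.

Where does the step lead? The path ends with a reaction energy in electronic energy between the minima at the two ends of the path at ωB97M-V/def2-TZVP//B3LYP-D3(BJ)/def2-SVP in the gas phase that comes to -24.9 kcal/mol. I also record a reaction energy in electronic energy between the minima at the two ends of the path at B3LYP-D3(BJ)/def2-SVP in the gas phase that comes to -20.1 kcal/mol.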